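Two structures open the question: `COCCC[C:5](C)([CH3:8])[Se@:1](C)=[O:2]` for the methoxymethyl member and `CCC(=O)CC[C:5](C)([CH3:8])[Se@@:1](C)=[O:2]` for the propanoyl member. What sits on the reacting atoms? In both, C5 bears Se1, a plain methyl group, the methyl carbon C8 and a chain. Se1 bears O2 and a methyl group of its own, and H8 is one of the hydrogens on C8.

Where does the one change sit? Both chains begin at C5 with two methylene groups. Behind them stands a methoxymethyl group in one member and a propanoyl group in the other. The ether oxygen stands three methylene groups from C5, the carbonyl carbon two. The change touches no atom that gains or loses a bond, and no atom next to one.

Which bonds change? `COCCC[C:5](C)([CH3:8])[Se@:1](C)=[O:2]>>COCCC[C:5](C)=[CH2:8].C[Se:1][OH:2]` draws it for the methoxymethyl member, and the propanoyl member has the same named atoms. H8-O2 forms, H8-C8 breaks and C5-Se1 breaks, while C8-C5 rises to a double bond and Se1-O2 drops to a single bond.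

What should a group this remote do? The forecaster reasoned that a saturated chain would dilute any electronic effect of either group. The forecaster thought that the remote oxygen would fold back onto the selenium in the reactant. The forecaster mistakenly expected the carbonyl oxygen of the propanoyl member to reach selenium through a tighter loop than the ether oxygen could manage, though both loops would have the same number of atoms. On that premise, the contact should stabilise the propanoyl reactant more than the constrained transition state. The forecaster concluded that the methoxymethyl member would have the lower barrier, and that a definite gap would separate the two.

Here the level is ωB97M-V/def2-TZVP//B3LYP-D3(BJ)/def2-SVP in the gas phase, energies are told in electronic energy and a barrier is measured from the reactant at its lowest located minimum, save where something else is named. The blind forecast that the methoxymethyl member would have the lower barrier holds: the barrier in electronic energy above the reactant at its lowest located minimum at ωB97M-V/def2-TZVP//B3LYP-D3(BJ)/def2-SVP in the gas phase for the propanoyl member, 27.7 kcal/mol, is higher than that for the methoxymethyl member, 25.7 kcal/mol. On the size of the gap, the blind forecast of 1.5 kcal/mol for the gap by which the methoxymethyl member would lie below the other, both barriers taken in electronic energy above the reactant at its lowest located minimum at ωB97M-V/def2-TZVP//B3LYP-D3(BJ)/def2-SVP in the gas phase, came out 0.5 kcal/mol too small, which counts as a hit.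

In the calculation, across the one change in the chain, the barrier in electronic energy above the reactant at its lowest located minimum at ωB97M-V/def2-TZVP//B3LYP-D3(BJ)/def2-SVP in the gas phase of the propanoyl member lies 2.0 kcal/mol above that of the methoxymethyl member.

How does each transition state look? By bond order is meant the Wiberg bond order in the IAO basis, by charge the IAO charge, at B3LYP-D3(BJ)/def2-SVP. Begin with H8, the atom in transit between C8 and O2. H8-C8 and H8-O2 are about equally far along at the transition state of the methoxymethyl member, and at the transition state of the propanoyl member, H8-C8 and H8-O2 are about equally far along. As for the place on the path, the transition state is central in both members. The next bond to ask about is C5-Se1, and with it the charges on the atoms around it. The two members are about the same in the H8-O2 distance, the H8-C8 distance, the C5-Se1 distance, the charge on H8, the charge on C8, the charge on C5 and the charge on O2, all at the transition state. Selenium carries a charge of 0.66 e on Se1 at the transition state of the methoxymethyl member, beside a charge of 0.68 e on Se1 at the transition state of the propanoyl member.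

Where does the step end? The alkene is `C=C(C)CCCOC` or `C=C(C)CCC(=O)CC`, and the selenium fragment is `C[Se]O` in both. The reaction energy in electronic energy between the separate, relaxed molecules of the two sides at ωB97M-V/def2-TZVP//B3LYP-D3(BJ)/def2-SVP in the gas phase for the methoxymethyl member, 2.9 kcal/mol, is lower than that for the propanoyl member, 5.6 kcal/mol.

What of the two barriers at the level that supplied the geometries? The barrier in electronic energy above the reactant at its lowest located minimum at B3LYP-D3(BJ)/def2-SVP in the gas phase for the methoxymethyl member, 19.9 kcal/mol, and that for the propanoyl member, 18.9 kcal/mol, are about the same.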